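Student: In `C[C@@H:1](O)[CH2:6]C[O+:7]=[CH-:2]>>C[C@@H:1](O)[C@@H:2]1[O:7]C[CH2:6]1`, how can one carbon end up bonded to two carbons that were bonded to each other?

Tutor: The pointed question is this: what does the saddle point look like when C2 places itself between C1 and C6, and how high does it stand? Read the structures before any number. The reactant is `C[C@@H:1](O)[CH2:6]C[O+:7]=[CH-:2]`. C2 is the terminal carbon, drawn with a formal negative charge and a double bond to O7, which is drawn with the positive charge. From O7 a chain of two methylene groups runs to C1; the second of them is C6. C1 is the stereocentre that bears a methyl group and a hydroxyl group. The product is `C[C@@H:1](O)[C@@H:2]1[O:7]C[CH2:6]1`. There C2 sits in a four-membered ring made of C2, O7, the methylene carbon next to O7, and C6, and C1 hangs on C2 outside the ring with its methyl and hydroxyl groups untouched.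

Setting the two drawings side by side gives the list of changes. C1-C6 breaks. C1-C2 forms, and C2-C6 forms. C2 is inserted into a carbon-carbon single bond, so the three reacting atoms make a ring of three atoms at the saddle point. The bond from C2 to O7, drawn double in the reactant, is drawn single in the product.

How stretched is the old bond, and how close has C2 come to its two new neighbours? For scale, the calculation gives C1-C6 at 1.56 Å in the reactant as the data set optimised it, and the new bonds appear with C1-C2 at 1.53 Å in the product as the data set optimised it and C2-C6 at 1.54 Å. The triangle itself shows C1-C6 at 2.10 Å and C1-C2 at 1.99 Å and C2-C6 at 2.20 Å at the transition state.

How far has each bond changed in that one picture? A word on terms: by bond order is meant the Wiberg bond order in the IAO basis, by charge the IAO charge, at B3LYP-D3(BJ)/def2-SVP on the data set's geometries. On the breaking bond, C1-C6 has made 53% of its change in bond order at the transition state. On the two new ones, C1-C2 has made 44% of its change in bond order, and C2-C6 has made 42% of its change in bond order. The calculation also finds that the bond order of C1-C2 at the transition state, 0.43, and that of C2-C6, 0.43, are about the same. And what of the link to oxygen? The calculation gives a bond order of 1.11 for C2-O7 at the transition state.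

Does charge pile up on the inserting carbon? The calculation gives C2 with a charge of -0.12 e in the reactant as the data set optimised it, and beside it C2 with a charge of -0.16 e at the transition state.

Which side does the saddle point look like? By the calculation, on average the three forming and breaking bonds stand at 46% of their change in bond order, and the transition state is central.

Now the heights, and for these a convention is needed: the level is B97-D3/def2-mSVP in the gas phase and the energies are given in electronic energy with zero-point energy, unless something else is named; a barrier is counted from the reactant as the data set optimised it. The saddle point and the energies at B97-D3/def2-mSVP come from the data set of Grambow, Pattanaik and Green, which checked that the motion of the imaginary mode fits the bonds that change and reports no path followed down from the saddle point; ours, on the data set's geometries, are the bond orders, the charges and any energy named at B3LYP-D3(BJ)/def2-SVP. The data set lists this step in the opposite direction: the side told here as the reactant is the one that it lists as the product, and the barrier told here is counted from the data set's own energies of the saddle point and of that side. The insertion has to surmount a 63.9 kcal/mol barrier in electronic energy with zero-point energy at B97-D3/def2-mSVP in the gas phase (above the reactant as the data set optimised it). How do the two sides compare? The calculation gives a reaction energy in electronic energy with zero-point energy at B97-D3/def2-mSVP in the gas phase (between the two sides as the data set optimised them) that comes to -48.1 kcal/mol. For the way back, pulling C2 out of the ring again, the calculation gives a 112.0 kcal/mol reverse barrier in electronic energy with zero-point energy at B97-D3/def2-mSVP in the gas phase (above the product as the data set optimised it).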